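`C[C:9](C)=[CH:8][CH2:5][O:7][S@:1](=O)c1ccccc1`

Two methyl groups sit on C9, and a phenyl group and a doubly bonded oxygen sit on S1, in the step drawn as `C[C:9](C)=[CH:8][CH2:5][O:7][S@:1](=O)c1ccccc1>>C[C:9](C)([CH:8]=[CH2:5])[S@@:1](=O)(c1ccccc1)=[O:7]`. As drawn, from left to right, this step is a [2,3] rearrangement of an allyl sulfinate to an allyl sulfone.

What joins these two ends in the reactant? An open chain does: C9 is doubly bonded to C8, which bears one hydrogen. C8 is singly bonded to the methylene carbon C5, and C5 carries O7, the oxygen singly bonded to S1.

Which bonds change? C9-S1 forms, and C5-O7 breaks. C8-C5 rises to a double bond, C9-C8 drops to a single bond, and O7-S1 rises to a double bond. At the saddle point the reacting atoms form a ring of five atoms.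

What stands at these atoms in the product? C9 bears four substituents: two methyl groups, S1, and a vinyl group made up of C8 and C5. S1 carries two doubly bonded oxygens, one of them O7.

Every barrier is taken from the reactant at its lowest located minimum; the geometries are those optimised in the gas phase, and a solvent model enters by single-point energies on them; the level is B3LYP-D3(BJ)/def2-SVP throughout, and the kind of energy is electronic. For this step a barrier of 30.6 kcal/mol in the gas phase stands beside one of 28.7 kcal/mol in a conductor-like polarizable continuum model of toluene; that makes a shift of -1.9 kcal/mol. With 96 steps of this class counted, eight of ten shifts lie from -2.4 kcal/mol to -1.4 kcal/mol, around a median of -1.7 kcal/mol; this step is one of the counted; it lies within that span. Turning to a further step of this class, the estimate of the barrier in the conductor-like model of toluene is the value in the gas phase less 1.7 kcal/mol; the margin that goes with the estimate is 0.7 kcal/mol, the span's greatest distance from the median; that margin is on the change of medium alone. This step's barrier by the rule is 30.6 kcal/mol less 1.7 kcal/mol, which is 28.9 kcal/mol, while the conductor-like model of toluene gives 28.7 kcal/mol; the two lie 0.2 kcal/mol apart, inside the margin; without the 1.7 kcal/mol of the rule the gap is 1.9 kcal/mol.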